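Student: If I see only these two reactants and this product, how high a barrier and what kind of saddle point am I looking at?

Tutor: Let me begin with what a forecaster thought on seeing nothing but the drawings. The forecaster reasoned that the reactant with a positive oxygen between a carbanionic carbon and a nitrogen would be very high in energy. It reasoned that the product would be an ordinary molecule with only normal single bonds. The reaction was therefore expected to release a great deal of energy, and the forecaster argued that such a driving force should give a transition state that resembles the reactants. Against that, the forecaster thought that the alkane would offer only a strong and nonpolar bond to hydrogen. It reasoned that the ring of reacting atoms would force the hydrogen to be handed over at a bent angle. These two points were expected to keep the barrier from vanishing. The forecaster pictured the bond from carbon to hydrogen as only moderately stretched at the saddle point, and it expected the two carbons to be still distant from each other there.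

Now read the structures yourself. The reactants are `[H]/[N:9]=[O+:5]\[CH-:4]C` and `C[CH3:1]`, and the product is the single molecule `C[CH:4]([O:5][NH2:9])[CH2:1]C`. In the reactant O5 carries the formal positive charge and sits between C4, which carries the formal negative charge, and N9. Set beside the product, C4-C1 forms, N9-H1 forms and C1-H1 breaks. At the transition state the reacting atoms C4, O5, N9, H1 and C1 make a ring of five atoms.

The saddle point and the energies are the RGD1 data set's: electronic energies at B3LYP-D3/TZVP in the gas phase, each side as the set optimised it, each molecule on its own. The set assigned the saddle point to this reaction with a trained classifier and reports no path followed from it at a DFT level. Bond orders (Wiberg, IAO basis) and IAO charges are ours, at B3LYP-D3(BJ)/def2-SVP on the set's geometries.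

We take the geometry of the ring as our opening question. The optimised saddle point has C4-C1 measuring 2.38 Å at the transition state. On this carbon-carbon distance, the forecast of 2.70 Å for C4-C1 came out 0.32 Å too long. The bond from C1 to the hydrogen comes next, and the same structure shows C1-H1 measuring 1.33 Å. The forecast of 1.25 Å for C1-H1 came out 0.08 Å too short, which counts as a hit. On the other side of that hydrogen the structure has N9-H1 measuring 1.39 Å.

Lengths are one measure, and bond orders are another. Each bond's share of its change reads as follows: C4-C1 stands at 34% of its change in bond order, N9-H1 stands at 45% of its change in bond order, and C1-H1 stands at 46% of its change in bond order. On average the three forming and breaking bonds stand at 42% of their change in bond order. As to where that places the saddle point between the two sides, the blind forecast that the transition state would be early does not hold: this is a central transition state.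

The energies remain. For the reaction as a whole the data set has a reaction energy of -53.1 kcal/mol. The way back from the alkoxyamine meets a reverse barrier above the product that comes to 79.6 kcal/mol. In the forward direction, which is what you asked about, the calculation gives a barrier of 26.5 kcal/mol above the separate reactants. For that height, the blind forecast of 16.0 kcal/mol for the barrier came out 10.5 kcal/mol too low.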